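`Br[c:3]1o[cH:4][cH:5][cH:8]1.C=C[CH:2]=[O:1]`

Bromine sits on C3 of the furan `Br[c:3]1o[cH:4][cH:5][cH:8]1`, and C3 is also bonded to the ring oxygen and to C8. The same ring oxygen links C3 to C4, which carries a hydrogen; C5 and C8, the two remaining ring carbons, carry one hydrogen each. The furan is a five-membered ring of one oxygen and four carbons. Its partner is acrolein, the aldehyde `C=C[CH:2]=[O:1]`. C2 is the carbonyl carbon and holds a hydrogen and a vinyl group, and O1 is the carbonyl oxygen, bonded to C2 alone. The vinyl group thus stands directly on one of the reacting atoms, and its carbon-carbon double bond is drawn unchanged on both sides of the reaction.

Two bonds form, C4-C2 and C3-O1, and they tie the carbon and the oxygen of the aldehyde to the two furan carbons that flank the ring oxygen. C5-C8 rises to a double bond. C4-C5 drops to a single bond, C8-C3 drops to a single bond, and C2-O1 drops to a single bond. No bond breaks outright in the drawn scheme.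

The product is `C=C[C@@H:2]1[O:1][C@@:3]2(Br)[CH:8]=[CH:5][C@@H:4]1O2`, a bicycle: a six-membered ring spanned by a single oxygen atom. That bridging oxygen is the former furan oxygen, and it joins C3 and C4, the two bridgeheads. Bromine stays on C3, which ends up bonded to the bridging oxygen, O1 and C8 as well. C4 keeps its hydrogen. The vinyl group and the hydrogen stay on C2, which now links O1 and C4. The hydrogens on C5 and C8 stay in place, and these two carbons make up the unsaturated bridge of the bicycle.

32 reactions that we have computed ourselves make up a card of this reaction's class: each, as drawn, a hetero-Diels-Alder reaction of a diene with a heterodienophile, each with a path that joins its two ends; all of them are computed here along the path that takes the exo approach, and pair a furan with an aliphatic aldehyde. At ωB97M-V/def2-TZVP//B3LYP-D3(BJ)/def2-SVP in the gas phase, all energies are electronic; a barrier counts from the separated molecules. The card's barriers have a median of 26.4 kcal/mol; eight of ten lie between 15.7 kcal/mol and 29.3 kcal/mol. How far such an estimate carries, the members show: left out in turn and given the median of the others, they are missed by 4.7 kcal/mol on the mean; for 38% of them the estimate lies within two kcal/mol. The card's estimate for this reaction, made without it, comes to 26.5 kcal/mol. The calculation gives a barrier of 26.2 kcal/mol. That lies inside the span of the card's middle eight tenths. The estimate missed by 0.3 kcal/mol, too high; that is smaller than the card's mean error of 4.7 kcal/mol. At the saddle point, C4-C2: between 1.82 Å and 1.96 Å in eight of ten of the card's reactions, 1.86 Å by the card's estimate, 1.89 Å in the calculation; C3-O1: between 1.90 Å and 2.10 Å in eight of ten of the card's reactions, 2.01 Å by the card's estimate, 1.95 Å in the calculation. As judged by how far its bonds have changed, the saddle point is central.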